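Which way round does `C=C(C)C` add to `CC(C)/C=[S+]/[O-]`, and how high is the barrier each way?

Begin with what the structures show as drawn. In `CC(C)/[CH:7]=[S+:1]/[O-:4]` the atoms run C7, S1, O4 in a chain. C7 bears an isopropyl group and one hydrogen, S1 carries a formal positive charge, and O4 carries a formal negative charge. In `C[C:9](C)=[CH2:8]` the double bond joins C8, a methylene end with two hydrogens, to C9, which bears two methyl groups. So the two ends of the chain, C7 and O4, can meet the two alkene carbons in two ways.

One pairing gives the path named substituted carbon at oxygen, `CC(C)/[CH:7]=[S+:1]/[O-:4].C[C:9](C)=[CH2:8]>>CC(C)[C@@H:7]1[S:1][O:4][C:9](C)(C)[CH2:8]1`, where C7-C8 and O4-C9 form. The other pairing gives the path named substituted carbon at carbon, `CC(C)/[CH:7]=[S+:1]/[O-:4].C[C:9](C)=[CH2:8]>>CC(C)[C@H:7]1[S:1][O:4][CH2:8][C:9]1(C)C`, where C7-C9 and O4-C8 form. On both paths C7-S1 drops to a single bond, and so does the bond between C8 and C9. Each product is a ring of five atoms: C7, S1, O4 and the two former alkene carbons. The methyl-bearing carbon C9 stands next to O4 in `CC(C)[C@H:7]1[CH2:8][C:9](C)(C)[O:4][S:1]1` and next to C7 in `CC(C)[C@H]1SOCC1(C)C`.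

What would one expect from these structures alone? The forecaster pictured C7 as the electrophilic end of the dipole and O4 as its nucleophilic end. It reasoned that the highest occupied orbital of the alkene would be largest on C8, so C7 should bond to C8. The forecaster expected that O4 would close onto C9, which could best carry a partial positive charge. It argued that a new bond from C7 to C9 would bring the isopropyl group and the two methyl groups together, while oxygen would tolerate C9 comfortably. The rival pairing should suffer on both counts. The forecaster expected that the substituted carbon at oxygen path would have the lower barrier, and it guessed a size for the gap between the two.

Energies are given in electronic energy at ωB97M-V/def2-TZVP//B3LYP-D3(BJ)/def2-SVP in the gas phase, unless something else is named, and a barrier is counted from the separated molecules. As to the ordering of the two paths, the blind forecast that the substituted carbon at oxygen path would have the lower barrier holds: the barrier in electronic energy above the separated molecules at ωB97M-V/def2-TZVP//B3LYP-D3(BJ)/def2-SVP in the gas phase on the substituted carbon at carbon path, 24.4 kcal/mol, is higher than that on the substituted carbon at oxygen path, 17.2 kcal/mol. The blind forecast of 4.0 kcal/mol for the gap by which the substituted carbon at oxygen path would lie below the other, both barriers taken in electronic energy above the separated molecules at ωB97M-V/def2-TZVP//B3LYP-D3(BJ)/def2-SVP in the gas phase, came out 3.2 kcal/mol too small.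

In the calculation, the substituted carbon at oxygen path is favoured over the substituted carbon at carbon path, of the paths computed, and the barrier in electronic energy above the separated molecules at ωB97M-V/def2-TZVP//B3LYP-D3(BJ)/def2-SVP in the gas phase of the substituted carbon at oxygen path lies 7.2 kcal/mol below that of the substituted carbon at carbon path. For comparison, the barrier in electronic energy above the separated molecules at B3LYP-D3(BJ)/def2-SVP in the gas phase on the substituted carbon at carbon path, 12.9 kcal/mol, is higher than that on the substituted carbon at oxygen path, 6.8 kcal/mol. Between the two ring products, the reaction energy in electronic energy between the separate, relaxed molecules of the two sides at ωB97M-V/def2-TZVP//B3LYP-D3(BJ)/def2-SVP in the gas phase on the substituted carbon at carbon path, -32.2 kcal/mol, is higher than that on the substituted carbon at oxygen path, -38.4 kcal/mol.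

Now look at the transition states themselves. On both paths the reacting atoms form a ring of five atoms there. By bond order is meant the Wiberg bond order in the IAO basis, by charge the IAO charge, at B3LYP-D3(BJ)/def2-SVP. The transition state is early in both paths. Measured by the forming bonds, the mean share of their change in bond order that the two forming bonds have made at the transition state of the substituted carbon at carbon path, 38%, is larger than that at the transition state of the substituted carbon at oxygen path, 32%. How evenly do the two new bonds form on each path? The synchronicity at the transition state of the substituted carbon at oxygen path, 0.77, is smaller than that at the transition state of the substituted carbon at carbon path, 1.00, and at the transition state of the substituted carbon at carbon path, C7-C9 and O4-C8 are about equally far along.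

Next come the charges on the two ends of the original chain. For the carbon end, the charge on C7 at the transition state of the substituted carbon at carbon path, -0.28 e, and that at the transition state of the substituted carbon at oxygen path, -0.26 e, are about the same. For the oxygen end, the charge on O4 at the transition state of the substituted carbon at carbon path, -0.69 e, is more positive than that at the transition state of the substituted carbon at oxygen path, -0.77 e.

Does the charge on O4 at the transition state go along with the barrier?

In this pair the lower barrier in electronic energy above the separated molecules at ωB97M-V/def2-TZVP//B3LYP-D3(BJ)/def2-SVP in the gas phase goes with the more negative charge on O4 at the transition state.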